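Which bonds have to be made and broken in `C[C:3]1(C)[C:6](C(F)(F)F)=[CH:9][CH2:8][S:5]1(=O)=O>>C[C:3](C)=[C:6](C(F)(F)F)[CH:9]=[CH2:8].O=[S:5]=O`? C3-S5 and C8-S5 break, and both of them are bonds to the sulfur atom S5, which leaves as `O=[S:5]=O`. Do any atoms join that were apart in the ring? None do. Now read the rest off the drawing. The reactant is a five-membered ring of C3, C6, C9, C8 and S5. C3 carries two methyl groups, C6 carries the trifluoromethyl group, and C8 is a methylene carbon. C6-C9 is drawn double in the ring and drops to a single bond in `[CH2:8]=[CH:9][C:6](=[C:3](C)C)C(F)(F)F`. C3-C6 rises to a double bond, and C9-C8 rises to a double bond. The step drawn here, read from left to right, is a cheletropic loss of sulfur dioxide from a 3-sulfolene to a diene.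

What do you want to know about this step? How high is its barrier, how far does that number differ from level to level, and what reaction energy comes with each level? Here is what you work with: the saddle point and the minima on both sides were optimised at B3LYP-D3(BJ)/def2-SVP in gas phase, and every other level is a single point on those geometries. For the energies that come now, the level is B3LYP-D3(BJ)/def2-SVP in the gas phase, the energies are given in electronic energy and a barrier is counted from the reactant at its lowest located minimum, unless something else is named.

Begin with the level that found the structures. What is the barrier there? The calculation finds a 23.7 kcal/mol barrier in electronic energy above the reactant at its lowest located minimum at B3LYP-D3(BJ)/def2-SVP in the gas phase. Beside it stands a reaction energy of 14.5 kcal/mol in electronic energy between the separate, relaxed molecules of the two sides at B3LYP-D3(BJ)/def2-SVP in the gas phase.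

Now remove the dispersion term and keep the basis set. What do you have then? You have a 23.2 kcal/mol barrier in electronic energy above the reactant at its lowest located minimum at B3LYP/def2-SVP//B3LYP-D3(BJ)/def2-SVP in the gas phase. For the two ends of the step, the computed value is a reaction energy of 5.5 kcal/mol in electronic energy between the separate, relaxed molecules of the two sides at B3LYP/def2-SVP//B3LYP-D3(BJ)/def2-SVP in the gas phase. At B3LYP-D3(BJ)/def2-SVP, in electronic energy, the D3(BJ) dispersion term moves the barrier, counted from the reactant at its lowest located minimum, by 0.5 kcal/mol: the two values count as about the same.

Next, turn to a different level altogether, with the geometries left exactly as they were. What does M06-2X/def2-TZVP make of this saddle point? On those same geometries, you have a 35.2 kcal/mol barrier in electronic energy above the reactant at its lowest located minimum at M06-2X/def2-TZVP//B3LYP-D3(BJ)/def2-SVP in the gas phase. For the two ends of the step, you get a reaction energy of 19.9 kcal/mol in electronic energy between the separate, relaxed molecules of the two sides at M06-2X/def2-TZVP//B3LYP-D3(BJ)/def2-SVP in the gas phase. In electronic energy in the gas phase, the change from B3LYP-D3(BJ)/def2-SVP to M06-2X/def2-TZVP//B3LYP-D3(BJ)/def2-SVP raises the barrier, counted from the reactant at its lowest located minimum, by 11.5 kcal/mol.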